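`CC(NO)N[CH2:5][CH2:1][NH2:7]`

Note to self: one step, one molecule going to two fragments.

Start with the groups. C1 carries the amino group N7 and the hydrogen H1, holds a second hydrogen, and is bonded to C5. C5 is a methylene carbon whose other heavy neighbour is a secondary amine nitrogen. That nitrogen leads on to a carbon with a methyl group and a hydroxyamino group, and none of those atoms carries a label.

The step as drawn is `CC(NO)N[CH2:5][CH2:1][NH2:7]>>[NH2+:7]=[CH-:1].CC(NO)N[CH3:5]`. Reading across the arrow: C5-C1 breaks, C1-H1 breaks, C5-H1 forms, and C1-N7 rises to a double bond. So C5 ends up as a methyl group on the secondary amine, with three hydrogens where the left side shows two. C1 leaves with N7 and one hydrogen, drawn with a minus charge on C1 and a plus charge on N7. The secondary amine nitrogen is bonded to C5 on both sides of the arrow, and the methyl and hydroxyamino groups appear unchanged in the fragment that holds C5. Three of the four named atoms, C5, C1 and H1, make up the ring of the transition state, and C1-N7 lies outside it.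

Now the forecaster's way through it, from the structures alone. The forecaster reasoned that the fragment holding C1 would really be an aminocarbene. The forecaster reasoned that the reverse of this step would then be the insertion of that carbene into a carbon-hydrogen bond of a methyl group. The forecaster argued that this insertion should release a great deal of energy. The forward step would have to pay all of that back. The barrier was expected to sit above that cost by the intrinsic barrier of the insertion. The forecaster thought that donation from N7 would keep the barrier from being larger still. The forecaster assumed that the groups beyond C5 would be spectators. The forecaster pictured the insertion with the hydrogen bridging first and the carbon-carbon bond closing last. In the forward direction C5-C1 should then stretch first, and H1 should pass to C5 only once C1 had largely detached. That would make the transition state late, and the path should run in two stages, the carbon-carbon loosening and then the hydrogen shift.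

On to the calculation. Unless something else is named, an energy here is an electronic energy at B3LYP-D3(BJ)/def2-SVP in the gas phase, and a barrier is counted from the minimum at the reactant end of the path. Bond orders are Wiberg bond orders in the IAO basis and charges are IAO charges.

Where along the path does the saddle point sit? The transition state lies at 50% of the stretch of the path in which the bonds change. The atoms to look at there are H1, C5 and C1, and 50% into the stretch of the path in which the bonds change, the electronic energy at B3LYP-D3(BJ)/def2-SVP in the gas phase stands at 73.2 kcal/mol above the minimum at the reactant end of the path; C5-H1 is 1.55 Å long (bond order 0.25), C1-H1 is 1.18 Å long (0.69), C5-C1 is 2.43 Å long (0.47).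

How high is the climb? It comes out as a 73.2 kcal/mol barrier in electronic energy above the minimum at the reactant end of the path at B3LYP-D3(BJ)/def2-SVP in the gas phase. Right beside it stands an 80.9 kcal/mol barrier in electronic energy above the minimum at the reactant end of the path at ωB97M-V/def2-TZVP//B3LYP-D3(BJ)/def2-SVP in the gas phase. On the height of the climb, the blind forecast of 88.0 kcal/mol for the barrier in electronic energy above the minimum at the reactant end of the path at B3LYP-D3(BJ)/def2-SVP in the gas phase was 14.8 kcal/mol too high.

How do the bonds stand against each other at the saddle point? C5-H1 and C1-H1 are about equally far along at the transition state. At the transition state, C5-H1 is less advanced than C5-C1, and C5-C1 is further along than C1-H1 at the transition state. Over the stretch as a whole, C5-C1 is half changed at 48% of the stretch of the path in which the bonds change. C5-H1 is half changed at 56% of that stretch, and C1-H1 is half changed at 56% of that stretch. Sequence next: the blind forecast that C5-C1 would change before C5-H1 along the path has the numbers leaning in its favour: they put C5-C1 ahead, though not by enough on every measure for a firm call. As for the place of the saddle point, the forecast that the transition state would be late does not hold: judged by how far the bond changes have come, the transition state is early. The forecast that the path would run in two stages does not hold: the path has a single stage.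

And what is there to see where the stretch closes? The same three atoms are the ones to look at, and 100% into the stretch of the path in which the bonds change, the electronic energy at B3LYP-D3(BJ)/def2-SVP in the gas phase stands at 54.2 kcal/mol above the minimum at the reactant end of the path; C5-H1 is 1.11 Å long (bond order 0.88), C1-H1 is 1.98 Å long (0.07), C5-C1 is 2.90 Å long (0.05). The point at 100% of that stretch is not the path's end: its energy stands 6.9 kcal/mol above the minimum at the product end of the path. The calculation gives a reaction energy in electronic energy between the minima at the two ends of the path at B3LYP-D3(BJ)/def2-SVP in the gas phase that comes to 47.3 kcal/mol.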